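`Cl[C:1]1=[CH:2][CH:3]=[CH:5]C1.COC(=O)[C:8](Cl)=[CH2:6]`

Two new carbon-carbon bonds have to be made: C1-C8 forms and C5-C6 forms. No bond is broken outright. Within the diene `Cl[C:1]1=[CH:2][CH:3]=[CH:5]C1`, C1-C2 drops to a single bond and C3-C5 drops to a single bond, while C2-C3 rises to a double bond. In the alkene `COC(=O)[C:8](Cl)=[CH2:6]`, C8-C6 drops to a single bond. C1 carries a chlorine atom; C8 carries a second chlorine atom and the methyl ester group; C6 is a methylene end. The product `COC(=O)[C@:8]1(Cl)[C@:1]2(Cl)C[C@@H:5]([CH:3]=[CH:2]2)[CH2:6]1` is bicyclic, with both chlorine-bearing carbons joined to each other and one double bond left between C2 and C3.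

At the saddle point the reacting atoms form a ring of six atoms, the diene is s-cis, and the approach is exo. The saddle point and the minima on both sides of it were optimised at B3LYP-D3(BJ)/def2-SVP in the gas phase; the remaining levels enter as single points on those geometries. What is open is this: how high is the barrier at the level of the geometries, what does each of the two further levels give for it, and by how much does each of them differ from the first? What does each level give for the reaction energy?

A convention comes before any energy: the level is B3LYP-D3(BJ)/def2-SVP in the gas phase and the energies are given in electronic energy, unless something else is named; a barrier is counted from the separated molecules. For the approach of the two molecules to the saddle point, the optimisation level yields a barrier of 4.0 kcal/mol in electronic energy above the separated molecules at B3LYP-D3(BJ)/def2-SVP in the gas phase. A single point with the second basis set of like size returns a barrier of 4.8 kcal/mol in electronic energy above the separated molecules at B3LYP-D3(BJ)/6-31G(d)//B3LYP-D3(BJ)/def2-SVP in the gas phase. The triple-zeta single point has a barrier of 9.2 kcal/mol in electronic energy above the separated molecules at B3LYP-D3(BJ)/def2-TZVP//B3LYP-D3(BJ)/def2-SVP in the gas phase.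

The reaction energies are taken in the same order of levels. The closing of the bicycle comes with a reaction energy of -28.4 kcal/mol in electronic energy between the separate, relaxed molecules of the two sides at B3LYP-D3(BJ)/def2-SVP in the gas phase. Next stands a reaction energy of -28.2 kcal/mol in electronic energy between the separate, relaxed molecules of the two sides at B3LYP-D3(BJ)/6-31G(d)//B3LYP-D3(BJ)/def2-SVP in the gas phase. The third value is a reaction energy of -19.9 kcal/mol in electronic energy between the separate, relaxed molecules of the two sides at B3LYP-D3(BJ)/def2-TZVP//B3LYP-D3(BJ)/def2-SVP in the gas phase.

There remain the shifts of the barrier against the level of the geometries. For the one single point, going from B3LYP-D3(BJ)/def2-SVP to B3LYP-D3(BJ)/6-31G(d)//B3LYP-D3(BJ)/def2-SVP, in electronic energy in the gas phase, moves the barrier, counted from the separated molecules, by 0.7 kcal/mol, which counts as about the same. For the other, going from B3LYP-D3(BJ)/def2-SVP to B3LYP-D3(BJ)/def2-TZVP//B3LYP-D3(BJ)/def2-SVP, in electronic energy in the gas phase, raises the barrier, counted from the separated molecules, by 5.1 kcal/mol. Outside that comparison, ωB97M-V/def2-TZVP, which benchmarks usually find more accurate, gives this step a barrier of 11.9 kcal/mol and a reaction energy of -30.6 kcal/mol on the same geometries.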